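We begin at the whiteboard with the ring of six reacting atoms at the saddle point, and with the step that holds it: `CO[C:7]1=[CH:8]C[CH:9]=[CH:1]1.CC(=O)OC[CH:5]=[O:3]>>CO[C:7]1=[CH:1][C@H:9]2C[C@@H:8]1[O:3][C@@H:5]2COC(C)=O`. The step drawn here, read from left to right, is a hetero-Diels-Alder reaction of a diene with a heterodienophile. Going round that ring at the saddle point, we pass C9, C1, C7, C8, O3 and C5, and the saddle point is the exo one.

Now we read the two partners. The diene `CO[C:7]1=[CH:8]C[CH:9]=[CH:1]1` is a five-membered ring with double bonds between C7 and C8 and between C9 and C1, a single bond between C1 and C7, and a methoxy group on C7. The heterodienophile `CC(=O)OC[CH:5]=[O:3]` has a double bond between C5 and O3, and an acetoxymethyl group on C5. Two bonds form: C9-C5 forms and C8-O3 forms. In the same step, C1-C7 rises to a double bond, C9-C1 drops to a single bond, C7-C8 drops to a single bond and C5-O3 drops to a single bond. The methoxy group still stands on C7 in the drawn product `COC1=C[C@H]2C[C@@H]1O[C@@H]2COC(C)=O`.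

The saddle point and the minima on both sides were optimised at B3LYP-D3(BJ)/def2-SVP, in gas phase, and every other level here is a single point on those geometries. So we have three questions for the board. What does going to each of the other levels do to the barrier? How high is the barrier at each level? What reaction energy does each level give?

Unless something else is named, barriers are counted from the separated molecules and given in electronic energy, in the gas phase, at B3LYP-D3(BJ)/def2-SVP. Of the two other levels, one keeps the functional of the geometry's level and changes the basis set, and the other keeps the basis set and changes the functional. We take the change of basis set to begin with: going from B3LYP-D3(BJ)/def2-SVP to B3LYP-D3(BJ)/6-31G(d)//B3LYP-D3(BJ)/def2-SVP, in electronic energy in the gas phase, lowers the barrier, counted from the separated molecules, by 1.7 kcal/mol. Then we turn to the change of functional: going from B3LYP-D3(BJ)/def2-SVP to PBE0-D3(BJ)/def2-SVP//B3LYP-D3(BJ)/def2-SVP, in electronic energy in the gas phase, lowers the barrier, counted from the separated molecules, by 2.6 kcal/mol.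

With both shifts on the board, we write up the barriers themselves. On the geometries optimised at B3LYP-D3(BJ)/def2-SVP, the saddle point's and those of the minima on both sides, the barrier in electronic energy above the separated molecules in the gas phase comes to 18.2 kcal/mol at B3LYP-D3(BJ)/def2-SVP, 16.5 kcal/mol at B3LYP-D3(BJ)/6-31G(d) and 15.6 kcal/mol at PBE0-D3(BJ)/def2-SVP.

Now the two ends of the step, in the same order of levels. For the product against the reactants, the calculation has a -12.1 kcal/mol reaction energy between the separate, relaxed molecules of the two sides, in electronic energy at B3LYP-D3(BJ)/def2-SVP in the gas phase. Next on the board stands a -13.4 kcal/mol reaction energy between the separate, relaxed molecules of the two sides, in electronic energy at B3LYP-D3(BJ)/6-31G(d)//B3LYP-D3(BJ)/def2-SVP in the gas phase. The remaining entry is a -20.3 kcal/mol reaction energy between the separate, relaxed molecules of the two sides, in electronic energy at PBE0-D3(BJ)/def2-SVP//B3LYP-D3(BJ)/def2-SVP in the gas phase.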